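Look at the step as drawn, `CCC(=O)[C:9]1=[C:8](C(F)(F)F)[O:5][C:7](=[O:3])[C:4]1=[O:2]>>CCC(=O)[C:9]([C:8](C(F)(F)F)=[O:5])=[C:4]=[O:2].[C-:7]#[O+:3]`, and start on the left. You are looking at a five-membered ring with two neighbouring carbonyl groups in it. C9 carries a propanoyl group. Its ring neighbour C8 carries a trifluoromethyl group and is bonded to the ring oxygen O5, and a double bond joins C9 and C8. The other ring neighbour of O5 is C7, a carbonyl carbon with O3 on it. C7 is bonded to C4, a second carbonyl carbon with O2 on it, and C4 closes the ring back to C9.

Which bonds have to go? Compare the two sides of the arrow. O5-C7 breaks and C7-C4 breaks, and C7 leaves the ring with O3, which you find on the right as `[C-]#[O+]`. The rest stays joined as `CCC(=O)[C:9](=[C:4]=[O:2])[C:8](=[O:5])C(F)(F)F`. What do you see in that open chain? O5-C8 rises to a double bond, C4-C9 rises to a double bond, and C9-C8 drops to a single bond, while in the piece that leaves, C7-O3 rises to a triple bond. The propanoyl group stays on C9, and the trifluoromethyl group stays on C8.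

The step drawn here, read from left to right, is a loss of carbon monoxide from a furan-2,3-dione to an alpha-oxoketene.

Before any numbers, hear how a forecaster would read these structures. The forecaster expected a single transition state with no intermediate, so that the whole process would run as one stage. Which ring bond should give way first? The forecaster expected C7-C4 to stretch first, since a bond between two carbonyl carbons should be intrinsically weak. The forecaster reasoned that its cleavage would at once generate the ketene at C4 and O2. O5-C7 would keep partial bonding until later. And how high should the barrier be? The barrier for this step should call for heating but no extreme temperatures. Where on the path should the transition state stand? The forecaster expected a large release of energy, but it thought that both bonds would have to lengthen substantially. The forecaster concluded that the transition state would be central.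

Now walk along the path. Throughout, barriers are counted from the minimum at the reactant end of the path; unless something else is named they are given in electronic energy, in the gas phase, at B3LYP-D3(BJ)/def2-SVP. And by bond order is meant the Wiberg bond order in the IAO basis. The stretch of the path in which the bonds change is the part to watch, and you will stop at a few points on it. Each stop gives you an energy and the state of the two ring bonds at C7, each with its distance and its bond order.

Look at those two ring bonds at the first stop: at 27% of the stretch of the path in which the bonds change the electronic energy at B3LYP-D3(BJ)/def2-SVP in the gas phase is 20.5 kcal/mol above the minimum at the reactant end of the path, with O5-C7 at 1.89 Å (bond order 0.41), C7-C4 at 1.77 Å (0.68).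

Which of the two moves first? O5-C7 is half changed at 22% of the stretch of the path in which the bonds change. C7-C4 is half changed at 43% of that stretch. On the sequence, the blind forecast that C7-C4 would change before O5-C7 along the path does not hold: along the path O5-C7 changes before C7-C4. The forecast that the path would run in one stage holds: along the path the bonds change in one stage.

Where does the transition state lie? The transition state lies at 47% of the stretch of the path in which the bonds change. What do the two ring bonds look like at that point? At 47% of the stretch of the path in which the bonds change the electronic energy at B3LYP-D3(BJ)/def2-SVP in the gas phase is 25.4 kcal/mol above the minimum at the reactant end of the path, with O5-C7 at 2.12 Å (bond order 0.21), C7-C4 at 2.05 Å (0.38). At the transition state, O5-C7 is further along than C7-C4. The blind forecast that the transition state would be central does not hold: judged by how far the bond changes have come, the transition state is late.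

How high is the climb to that point? The climb comes out as a barrier in electronic energy above the minimum at the reactant end of the path at B3LYP-D3(BJ)/def2-SVP in the gas phase that comes to 25.4 kcal/mol. Beside it stands a barrier in electronic energy above the minimum at the reactant end of the path at ωB97M-V/def2-TZVP//B3LYP-D3(BJ)/def2-SVP in the gas phase that comes to 24.8 kcal/mol. For the height itself, the blind forecast of 30.0 kcal/mol for the barrier in electronic energy above the minimum at the reactant end of the path at B3LYP-D3(BJ)/def2-SVP in the gas phase lies 4.6 kcal/mol over the calculated value.

Now go on along the path and look at C7 once more: at 73% of the stretch of the path in which the bonds change the electronic energy at B3LYP-D3(BJ)/def2-SVP in the gas phase is 23.3 kcal/mol above the minimum at the reactant end of the path, with O5-C7 at 2.34 Å (bond order 0.10), C7-C4 at 2.38 Å (0.15). The point at 73% of that stretch is not the path's end: its energy stands 9.7 kcal/mol above the minimum at the product end of the path. The calculation gives a reaction energy in electronic energy between the minima at the two ends of the path at B3LYP-D3(BJ)/def2-SVP in the gas phase that comes to 13.6 kcal/mol. The blind forecast of a large release of energy does not hold at this level: between those minima the step runs uphill in electronic energy. With the geometries unchanged, a better level, ωB97M-V/def2-TZVP, gives this step a reaction energy of +6.6 kcal/mol.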